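Let us begin with what stands on the board: `CC[C:4](CC)([CH2:1]C(F)(F)F)[S@:9](C)=[O:7]>>CC[C:4](CC)=[CH:1]C(F)(F)F.C[S:9][OH:7]`. C1 carries H1 and a trifluoromethyl group. C4 carries two ethyl groups and S9, and S9 carries a methyl group and O7. In the second member, `CC[C:4](CC)([CH2:1]C(=O)C(F)(F)F)[S@@:9](C)=[O:7]`, a trifluoroacetyl group stands on C1 in place of the trifluoromethyl group. H1 travels from C1 to O7: H1-O7 forms, H1-C1 breaks, C4-S9 breaks, S9-O7 drops to a single bond and C1-C4 rises to a double bond. The group we vary sits on C1, an atom that loses its bond to H1.

The forecaster reasoned that negative charge would build on C1 as the bond to H1 stretches. It reasoned that a group on C1 that eased this charge and conjugated with the forming double bond should bring the barrier down. The forecaster expected the carbonyl of the trifluoroacetyl group to do both. It thought that the trifluoromethyl group could withdraw only inductively, with no conjugation to the alkene. It expected the trifluoroacetyl member to have the lower barrier, and it guessed a definite gap between the two.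

The level is ωB97M-V/def2-TZVP//B3LYP-D3(BJ)/def2-SVP in the gas phase, the energies are given in electronic energy and a barrier is counted from the reactant at its lowest located minimum, unless something else is named. On the two barriers: the blind forecast that the trifluoroacetyl member would have the lower barrier holds: the barrier in electronic energy above the reactant at its lowest located minimum at ωB97M-V/def2-TZVP//B3LYP-D3(BJ)/def2-SVP in the gas phase for the trifluoroacetyl member, 23.8 kcal/mol, is lower than that for the trifluoromethyl member, 31.2 kcal/mol. The blind forecast of 5.0 kcal/mol for the gap by which the trifluoroacetyl member would lie below the other, both barriers taken in electronic energy above the reactant at its lowest located minimum at ωB97M-V/def2-TZVP//B3LYP-D3(BJ)/def2-SVP in the gas phase, came out 2.4 kcal/mol too small. In the calculation, the barrier in electronic energy above the reactant at its lowest located minimum at ωB97M-V/def2-TZVP//B3LYP-D3(BJ)/def2-SVP in the gas phase of the trifluoroacetyl member lies 7.4 kcal/mol below that of the trifluoromethyl member.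

Now we look at each transition state, one bond at a time. Charges are IAO charges and bond orders are Wiberg bond orders in the IAO basis, at B3LYP-D3(BJ)/def2-SVP. At the transition state of the trifluoroacetyl member, the carbonyl group is turned s-cis to the forming C1-C4 double bond. We begin at C1, where the group sits, and ask how far H1-C1 has come. The share of its change in bond order that H1-C1 has made at the transition state of the trifluoromethyl member, 48%, is smaller than that at the transition state of the trifluoroacetyl member, 55%. Across at C4, the question is the same for C4-S9. The share of its change in bond order that C4-S9 has made at the transition state of the trifluoroacetyl member, 31%, is smaller than that at the transition state of the trifluoromethyl member, 51%. That leaves the oxygen end of the hydrogen transfer, H1-O7. The two members are about the same in the share of its change in bond order that H1-O7 has made, the charge on H1 and the charge on O7, all at the transition state.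

How evenly do these bonds change inside each member? H1-O7, H1-C1 and C4-S9 are about equally far along at the transition state of the trifluoromethyl member. At the transition state of the trifluoroacetyl member, H1-C1 is further along than C4-S9, and H1-O7 is further along than C4-S9 at the transition state of the trifluoroacetyl member. H1-C1 and H1-O7 are about equally far along at the transition state of the trifluoroacetyl member. And where on the path does the saddle point stand? The transition state is central in both members.

Where does the step end? The reaction energy in electronic energy between the separate, relaxed molecules of the two sides at ωB97M-V/def2-TZVP//B3LYP-D3(BJ)/def2-SVP in the gas phase for the trifluoromethyl member, 15.7 kcal/mol, is higher than that for the trifluoroacetyl member, 13.3 kcal/mol.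

Now the charges on C4 and S9. The charge on C4 at the transition state of the trifluoromethyl member, 0.08 e, is more positive than that at the transition state of the trifluoroacetyl member, 0.05 e, and the charge on S9 at the transition state of the trifluoroacetyl member, 0.73 e, is more positive than that at the transition state of the trifluoromethyl member, 0.61 e. Does the charge on S9 go along with the barrier in this pair? In this pair the lower barrier in electronic energy above the reactant at its lowest located minimum at ωB97M-V/def2-TZVP//B3LYP-D3(BJ)/def2-SVP in the gas phase goes with the more positive charge on S9 at the transition state.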